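At the reactant end two molecules stand side by side and every bond is still as drawn. One is `C/[C:9](O)=[CH:8]\[CH:6]=[O:3]`, in which the carbonyl oxygen O3 is doubly bonded to C6, C6 is singly bonded to C8, and C8 is doubly bonded to C9, the carbon that carries a methyl group and a hydroxyl group. The other is ethane, `C[CH3:1]`, of which one carbon, C1, and one of its hydrogens, H1, take part.

The product is `C[C:9](O)(/[CH:8]=[CH:6]\[OH:3])[CH2:1]C`. Reading the two sides against each other gives the list of changes. C1-C9 forms, and the ethyl group ends up on the carbon that already holds methyl and hydroxyl. O3-H1 forms, while C1-H1 breaks, so the hydrogen passes from carbon to the carbonyl oxygen. Inside the chain, C6-O3 drops to a single bond, C6-C8 rises to a double bond, and C9-C8 drops to a single bond. The reacting atoms C1, H1, O3, C6, C8 and C9 close a ring of six atoms at the transition state.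

Three things are open. Does the path run through one stage or through several? Where on it does the transition state lie? And how high is the climb?

Two conventions come in ahead of any number. For the energies, unless something else is named, an energy here is an electronic energy at B3LYP-D3(BJ)/def2-SVP in the gas phase, and a barrier is counted from the complex of the two partners. For the bonds, by bond order is meant the Wiberg bond order in the IAO basis, by charge the IAO charge.

On the number of stages, the calculation finds that the path has a single stage.

The place to look near the start of the stretch is the pair of contacts that ethane makes with the other molecule, C1 toward C9 and H1 toward O3, and beside them the bond that still holds H1 on C1. 3% into the stretch of the path in which the bonds change, the electronic energy at B3LYP-D3(BJ)/def2-SVP in the gas phase stands at 21.0 kcal/mol above the complex of the two partners; C1-C9 is 2.61 Å long (bond order 0.03), O3-H1 is 1.80 Å long (0.05), C1-H1 is 1.09 Å long (0.88).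

The next thing to ask is where the top of the path lies. In the computed path, the transition state comes at 42% of the stretch of the path in which the bonds change. A second way of placing it goes by the bonds themselves: judged by how far the bond changes have come, the transition state is central.

How far have the changing bonds come at that top, one set against another? For the hydrogen's new bond, O3-H1 is further along than C1-C9 at the transition state. For its old bond, C1-H1 is further along than C1-C9 at the transition state.

How high is the top? The saddle point stands for a barrier of 50.8 kcal/mol in electronic energy above the complex of the two partners at B3LYP-D3(BJ)/def2-SVP in the gas phase. With the energy taken again on the same geometry, the result is a barrier of 52.9 kcal/mol in electronic energy above the complex of the two partners at ωB97M-V/def2-TZVP//B3LYP-D3(BJ)/def2-SVP in the gas phase.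

What remains is the far side of the top. There the things to look at are whether the former H1 now belongs to O3 or to C1, and what distance still separates C1 from C9. 50% into the stretch of the path in which the bonds change, the electronic energy at B3LYP-D3(BJ)/def2-SVP in the gas phase stands at 48.4 kcal/mol above the complex of the two partners; C1-C9 is 2.26 Å long (bond order 0.52), O3-H1 is 1.03 Å long (0.65), C1-H1 is 1.62 Å long (0.19).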